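`CC(=O)c1ccc([C:5](/[CH:8]=[CH:4]\[O:2][C:9](C)=O)=[O:6])cc1`

An acetyl group on O2 and an aryl ring on the carbonyl carbon C5 flank the reacting atoms in `CC(=O)c1ccc([C:5](/[CH:8]=[CH:4]\[O:2][C:9](C)=O)=[O:6])cc1>>CC(=O)c1ccc(/[C:5](=[CH:8]/[CH:4]=[O:2])[O:6][C:9](C)=O)cc1`. As drawn, from left to right, this step is a 1,5-shift of an acyl group between the two oxygens of an enol ester of a 1,3-dicarbonyl compound.

The reactant is a ketone and an enol ester in one molecule. C5 carries O6 as its carbonyl oxygen, the aryl ring and C8. C8 and C4 are joined by a double bond and each bears one hydrogen; C5 and O2 stand cis across that double bond. O2 links C4 to C9, the carbonyl carbon of the acetyl group, and C9 bears a methyl group and its own carbonyl oxygen. The aryl ring is a benzene ring with a second acetyl group para to C5; this group has no labelled atoms and keeps all its bonds in the step. The chain O6, C5, C8, C4, O2 connects the two oxygens between which the acetyl group shifts. The O2-C9 bond breaks and the O6-C9 bond forms. O6-C5 drops to a single bond and C5-C8 rises to a double bond. C8-C4 drops to a single bond and C4-O2 rises to a double bond. New in the product are an enol ester at C5, where O6 now bears the acetyl group, and an aldehyde at C4, with O2 as its carbonyl oxygen; O6 and C4 stand cis across the new C5-C8 double bond.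

Geometries from B3LYP-D3(BJ)/def2-SVP; on them electronic energies in the gas phase, barriers from the reactant at its lowest located minimum. 13.3 kcal/mol at B3LYP-D3(BJ)/def2-SVP, 16.7 kcal/mol at ωB97M-V/def2-TZVP: this step's barrier moves by +3.4 kcal/mol between the two. Over 160 steps of the class, computed alike, that change has a median of +1.8 kcal/mol; its middle eight tenths run from +1.0 kcal/mol to +2.9 kcal/mol: this step lies over the upper end of that span. The barrier at B3LYP-D3(BJ)/def2-SVP with the class's median added came within 1.1 kcal/mol of the barrier at ωB97M-V/def2-TZVP in eight of ten or more of these steps: allow for as much on a next step of the class. For this step the sum did not come within the allowance: 15.1 kcal/mol, 1.6 kcal/mol from its barrier at ωB97M-V/def2-TZVP.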